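`[CH3:5][OH:6].Fc1ccccc1[N:8]=[CH2:3]`

The bonds H5-C3 and H6-N8 have to be made, and the bonds H5-C5 and O6-H6 have to be broken, in `[CH3:5][OH:6].Fc1ccccc1[N:8]=[CH2:3]>>[CH2:5]=[O:6].Fc1ccccc1[NH:8][CH3:3]`. The step drawn here, read from left to right, is an uncatalysed transfer of two hydrogens from an alcohol to an imine. The alcohol is methanol, `[CH3:5][OH:6]`: C5 is a methyl carbon bearing H5 and two further hydrogens, and it is singly bonded to O6, which bears H6. The imine is `[CH2:3]=[N:8]c1ccccc1F`. Its C3 is a methylene end, bearing two hydrogens and joined by a double bond to N8. As drawn, N8 carries no hydrogen and is bonded to a six-membered benzene ring. The ring carbon next to the one bonded to N8 bears a fluorine atom, and the other four ring carbons each bear a hydrogen. Neither molecule carries a formal charge. C5 and O6 belong to one molecule, C3 and N8 to the other. H5 passes from C5 to C3, and H6 passes from O6 to N8. Both hydrogens thus leave neighbouring atoms of the alcohol and arrive at neighbouring atoms of the imine. No bond of the ring and no bond to fluorine changes. C5-O6 rises to a double bond, giving formaldehyde, `[CH2:5]=[O:6]`, whose C5 bears two hydrogens and whose O6 bears none. C3-N8 drops to a single bond, giving `[CH3:3][NH:8]c1ccccc1F`: C3 is now a methyl carbon bearing the former H5, and N8 bears the former H6 beside the fluorinated ring. On geometries from B3LYP-D3(BJ)/def2-SVP throughout: electronic energies in the gas phase, with barriers from the separated molecules. At B3LYP-D3(BJ)/def2-SVP this step's barrier is 16.8 kcal/mol, at B3LYP-D3(BJ)/def2-TZVP 22.9 kcal/mol: a move by +6.1 kcal/mol. The class's own record, 76 steps computed alike: a median move of +5.8 kcal/mol, eight of ten from +5.0 kcal/mol to +6.8 kcal/mol: this step lies inside that span. What to allow for on a next step of this class computed alike: 1.0 kcal/mol around the barrier at B3LYP-D3(BJ)/def2-SVP with the class's median added, as in eight of ten or more of these steps. This step's own sum, 22.6 kcal/mol, misses its barrier at B3LYP-D3(BJ)/def2-TZVP by 0.3 kcal/mol: within the allowance; taken as it is, the barrier at B3LYP-D3(BJ)/def2-SVP misses that at B3LYP-D3(BJ)/def2-TZVP by 6.1 kcal/mol; this step is one of the 76 steps counted.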